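Two bonds have to be made in `COC(OC)[C:10](=[C:1]=[O:2])[C:8](C)=[O:4].C[C:3]#[CH:5]>>COC(OC)[c:10]1[c:1](=[O:2])[cH:5][c:3](C)[o:4][c:8]1C`: O4-C3 and C1-C5.

As drawn, from left to right, this step is a [4+2] cycloaddition of an alpha-oxoketene with an alkyne to a 4H-pyran-4-one.

What are the two molecules? The alpha-oxoketene `COC(OC)[C:10](=[C:1]=[O:2])[C:8](C)=[O:4]` is built around C10, which carries three groups: the ketene unit, an acetyl group and a dimethoxymethyl group. In the ketene unit, C10 is double-bonded to C1, and C1 is double-bonded to O2. In the acetyl group, C8 bears a methyl group and is double-bonded to O4. The alkyne `[CH:5]#[C:3]C` is propyne: C3 bears the methyl group, C5 bears the terminal hydrogen, and a triple bond joins them.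

Which atoms of the oxoketene react? The chain O4, C8, C10, C1 has four atoms, and its two ends are the reacting ones. The oxygen end, O4, bonds to C3, the alkyne carbon with the methyl group. The ketene carbon, C1, bonds to C5, the alkyne carbon with the hydrogen.

What becomes of the bonds in between? As drawn, no bond breaks; they change order. O4-C8 drops to a single bond. C8-C10 rises to a double bond. C10-C1 drops to a single bond. C3-C5 drops from a triple to a double bond.

What is new in the product `COC(OC)[c:10]1[c:8](C)[o:4][c:3](C)[cH:5][c:1]1=[O:2]`? The two new bonds close a six-membered ring of O4, C3, C5, C1, C10 and C8. O2 is now the carbonyl oxygen of that ring on C1. C3 and C8, the two neighbours of O4, each bear a methyl group, C5 bears its hydrogen, and C10 bears the dimethoxymethyl group.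

Both barriers are electronic energies in the gas phase, counted from the separated molecules, on geometries from B3LYP-D3(BJ)/def2-SVP. This step's barrier is 22.1 kcal/mol at M06-2X/def2-TZVP and 20.8 kcal/mol at ωB97M-V/def2-TZVP: it moves by -1.3 kcal/mol. For that change the class's median is -0.8 kcal/mol over 47 steps computed alike; eight of ten lie between -1.6 kcal/mol and -0.2 kcal/mol; this step lies inside that span. For a next step of this class computed alike: add the class's median to the barrier at M06-2X/def2-TZVP and allow for 0.8 kcal/mol: so near the sum came to the barrier at ωB97M-V/def2-TZVP in eight of ten or more of these steps. On this step itself 22.1 kcal/mol with the median added gives 21.3 kcal/mol, 0.5 kcal/mol from the 20.8 kcal/mol at ωB97M-V/def2-TZVP: within that allowance.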